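The forecaster's first thought on seeing the structures is that four atoms would have to trade partners in one small ring. Let us draw what we have. Partner A is `N[NH:5][CH:1]=O`, which bears C1 and N5, and partner B is `N/[CH:9]=[CH:2]\O`, which bears C2 and C9. In partner A the formyl carbon C1 is bonded to N5, and N5 carries a further amino group. In partner B the double bond joins C9, which bears an amino group, and C2, which bears a hydroxyl group. In the product `N[NH:5][CH:2](O)[CH:9](N)[CH:1]=O` the formyl group sits on C9 and the hydrazine nitrogen on C2. So C1-C9 forms, N5-C2 forms, N5-C1 breaks, and C2-C9 drops to a single bond. The reacting atoms C1, N5, C2 and C9 make a ring of four atoms.

The forecaster reasoned that such a four-centre exchange would have no easy orbital route, so it expected the two new bonds to be unequal at the saddle point. It reasoned that the hydroxyl group on C2 should push electron density onto C9, so that C9 would attack C1. The forecaster thought that N5 would close onto C2 only as the amide bond loosened. On the lengths it expected the new carbon-carbon contact to be the shorter of the two and the new nitrogen-carbon contact to be the longer. The forecaster argued that the bond to be given up is a conjugated amide bond and that the ring would be small and twisted, so the barrier should be large. As for the position of the saddle point on the path, the forecaster judged that it would be central.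

Now we turn to the calculation, geometry to begin with. The saddle point shows lengths of 1.78 Å for C1-C9 and 2.31 Å for N5-C2 and 1.53 Å for N5-C1 at the transition state. It has a single imaginary frequency of 431i cm-1, and the path runs in one stage. To ask how far each bond has come we need a convention: by bond order is meant the Wiberg bond order in the IAO basis, by charge the IAO charge, at B3LYP-D3(BJ)/def2-SVP. On that scale the calculation gives that C1-C9 has made 65% of its change in bond order at the transition state, that N5-C2 has made 19% of its change in bond order and that N5-C1 has made 34% of its change in bond order. Over all of them, on average the three forming and breaking bonds stand at 39% of their change in bond order. On the flow of electrons between the molecules, the calculation finds that partner B has given up 0.35 e of charge at the transition state.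

Next we ask how high the saddle point lies. A word on the bookkeeping: what follows is electronic energy at M06-2X/def2-TZVP on geometries from B3LYP-D3(BJ)/def2-SVP in the gas phase wherever nothing else is named, with each barrier counted from the separated molecules. The calculation gives a barrier of 37.8 kcal/mol in electronic energy above the separated molecules at M06-2X/def2-TZVP//B3LYP-D3(BJ)/def2-SVP in the gas phase.

We go through the guesses one by one. On the height: the blind forecast of 40.0 kcal/mol for the barrier in electronic energy above the separated molecules at M06-2X/def2-TZVP//B3LYP-D3(BJ)/def2-SVP in the gas phase came out 2.2 kcal/mol too high. On the carbon-carbon contact: the blind forecast of 1.95 Å for C1-C9 at the transition state came out 0.17 Å too long. On the nitrogen-carbon contact: the forecast of 2.15 Å for N5-C2 came out 0.16 Å too short. On the place along the path: the blind forecast that the transition state would be central does not hold: the saddle point is early.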